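Let us put the first structure on the board and look at it before anything changes. It is `CC(=O)ON=O`, and with labels `C[C:1](=O)[O:6][N:3]=[O:7]`. We see an acetyl group whose carbonyl carbon, C1, carries a single-bonded oxygen, O6. O6 is bonded to a nitrogen, N3, and N3 holds a terminal oxygen, O7, by a double bond. Carbon and nitrogen have no bond to each other here, and an oxygen stands between them. The methyl group and the carbonyl oxygen carry no labels. Beside this molecule we draw `[H][H]`, dihydrogen, and we call its two atoms Ha and Hb.

Labels run through the whole chain; which of several like atoms carries a label into the next step is our convention and no finding. From the first structure to the last, by the labels: C1-N3 is there at the end and was not at the start; C1-O6 was there at the start and is not at the end; N3-Hb and C1-Ha form and break again on the way; Ha-Hb breaks and forms again on the way.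

What do we want to know? Which bonds change in each of the two steps? What molecules do we have to draw for the side between them? How far has each bond come at each saddle point, and how high does each saddle point lie?

We begin with the first step. In step 1 N3-Hb and C1-Ha form and Ha-Hb and C1-O6 break. On the product side one hydrogen sits on the carbonyl carbon and one on nitrogen, and the acetyl carbon has lost its bond to the bridging oxygen. The products are two molecules. One is `C[CH:1]=O`, acetaldehyde, in which C1 bears Ha where it bore O6. Its partner is `[O:6]=[NH+:3][O-:7]`, in which N3 bears Hb and holds both O6 and O7. Nitrogen is drawn there with a positive formal charge, O7 with a negative one. As drawn, N3-O6 rises to a double bond and N3-O7 drops to a single bond.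

What stands between these two pictures? At the saddle point five of the six atoms whose bonds change form a ring, namely C1, Ha, Hb, N3 and O6, and O7 stands outside it. How far apart are the ring atoms? The optimised geometry has N3-Hb at 1.48 Å and C1-Ha at 1.55 Å and Ha-Hb at 0.90 Å and C1-O6 at 1.92 Å at the saddle point of step 1. To ask how much of each bond is there we need bond orders, and on those we note that the bond orders are of Wiberg's kind, in the IAO basis and the charges are IAO charges, at B3LYP-D3(BJ)/def2-SVP on the data set's geometries. For the two forming bonds we find an N3-Hb bond order of 0.31 at the saddle point of step 1 and a C1-Ha bond order of 0.34. The two breaking bonds show an Ha-Hb bond order of 0.50 and a C1-O6 bond order of 0.37. The two nitrogen-oxygen bonds come out with an N3-O7 bond order of 1.68 and an N3-O6 bond order of 1.33.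

How high is this saddle point? A barrier counts from the side before its step, each molecule optimised on its own; all energies are electronic energies, without zero-point or thermal corrections, at B3LYP-D3/TZVP in the gas phase. The RGD1 data set reports no path followed from any of these saddle points at a DFT level: it tied each to its reaction by a trained classifier; the energies, at B3LYP-D3/TZVP, are the set's; the bond orders and charges, at B3LYP-D3(BJ)/def2-SVP on its geometries, are ours. For this ring of five the computed profile has a barrier of 46.4 kcal/mol for step 1. Between its two sides we find a reaction energy of 2.1 kcal/mol for step 1.

Now the second step, with `C[CH:1]=O` and `[O:6]=[NH+:3][O-:7]` as its reactants. In step 2 Ha-Hb and C1-N3 form and C1-Ha and N3-Hb break. By the labels, C1 bears Ha and N3 bears Hb on this reactant side. On the product side the carbonyl carbon is bonded directly to nitrogen, and the two hydrogens are bonded to each other. The products are `CC(=O)[N+](=O)[O-]`, with labels `C[C:1](=O)[N+:3]([O-:7])=[O:6]`, and `[H][H]`, dihydrogen. In the acetyl product a nitro group stands on the carbonyl carbon. We set that nitro group beside the reactant `O=[NH+][O-]`. In both drawings nitrogen has one oxygen double bonded and one negative, and carries the positive charge itself. What differs is the third substituent on nitrogen, carbon in place of hydrogen.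

At the saddle point the reacting atoms, C1, Ha, Hb and N3, form a ring of four. What are its distances? In the optimised structure we have Ha-Hb at 0.89 Å and C1-N3 at 2.33 Å and C1-Ha at 1.58 Å and N3-Hb at 1.63 Å at the saddle point of step 2. The forming pair shows an Ha-Hb bond order of 0.47 and a C1-N3 bond order of 0.16. The breaking pair shows a C1-Ha bond order of 0.29 and an N3-Hb bond order of 0.18. And the height? The calculation finds a barrier of 59.5 kcal/mol for step 2. Seen from dihydrogen and the nitro compound, there is a reverse barrier of 50.1 kcal/mol for step 2. Between the two sides stands a reaction energy of 9.4 kcal/mol for step 2.

The last side is on the board, and we turn to the chain of steps as one drawing. The numbers do not say that a molecule would take this road: the data set holds each step as an entry of its own, and the joining is ours: one entry's product side is the next entry's reactant side, and its energies in the two entries agree within 0.05 kcal/mol.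

With both steps laid end to end, what does the profile look like as a whole? For the middle side we have the products of step 1 lying 2.1 kcal/mol above the starting molecules. On the two measures of a chain: the largest barrier is step 2's, 59.5 kcal/mol; the largest rise, 61.6 kcal/mol, runs from the starting molecules to step 2's saddle point; both end at that saddle point: judged by electronic energy, no step of this chain is called the slowest. As for the rise itself, the largest rise of this chain, 61.6 kcal/mol, runs from the starting molecules to the saddle point of step 2. Standing at acetaldehyde and its partner and looking in both directions, the way on from the products of step 1, 59.5 kcal/mol to get over step 2's saddle point, is higher than the way back, 44.4 kcal/mol to get over step 1's. For the top of the profile, the saddle point of step 2, 61.6 kcal/mol above the starting molecules, is the highest point of this chain. At the nitro compound and dihydrogen, this chain ends 11.5 kcal/mol above the starting molecules. And the bookkeeping for that top point: the saddle point of step 2 lies 61.6 kcal/mol above the starting molecules: the products of step 1 lie 2.1 kcal/mol above the starting molecules, and step 2's barrier of 59.5 kcal/mol comes on top of that.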